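`CC(C)(C)[N+:6](=[CH2:8])[O-:3].CO[C:1]#[CH:9]`

In the reaction as drawn, a tert-butyl group stands on the nitrogen N6 and a methoxy group on the alkyne carbon C1: `CC(C)(C)[N+:6](=[CH2:8])[O-:3].CO[C:1]#[CH:9]>>CO[C:1]1=[CH:9][O:3][N:6](C(C)(C)C)[CH2:8]1`. As drawn, from left to right, this step is a 1,3-dipolar cycloaddition of a nitrone to an alkyne.

The nitrone `CC(C)(C)[N+:6](=[CH2:8])[O-:3]` presents a chain of three reacting atoms: C8, N6 and O3. C8 is a methylene end with two hydrogens, joined to N6 by a double bond. N6 stands in the middle of the chain, bears the formal positive charge and carries the tert-butyl group as its third neighbour. O3 is a terminal oxygen, bonded to N6 alone, and bears the formal negative charge. The alkyne `CO[C:1]#[CH:9]` presents two reacting atoms, C1 and C9, joined by a triple bond. C1 is bonded to the oxygen of the methoxy group, and C9 is the terminal carbon with one hydrogen. The two ends of the nitrone chain meet the two alkyne carbons. The methylene end meets the carbon with the methoxy group, and the oxygen end meets the carbon with the hydrogen.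

Two bonds form: C8-C1 and O3-C9. C8-N6 drops to a single bond, and C1-C9 drops to a double bond. The product `CO[C:1]1=[CH:9][O:3][N:6](C(C)(C)C)[CH2:8]1` has a new ring of five atoms, running C1, C9, O3, N6, C8 and back to C1. In it, C1 bears the methoxy group, C8 and the double bond to C9, while C9 bears O3 and its hydrogen. C8 is now a ring methylene between N6 and C1, and N6 and O3 carry no formal charge.

Counted from the separated molecules: electronic energies, gas phase, geometries from B3LYP-D3(BJ)/def2-SVP throughout. This step's barrier is 8.7 kcal/mol at B3LYP-D3(BJ)/def2-SVP and 13.1 kcal/mol at B3LYP-D3(BJ)/def2-TZVP: it moves by +4.4 kcal/mol. Over 194 steps of the class, computed alike, that change has a median of +4.6 kcal/mol; its middle eight tenths run from +3.8 kcal/mol to +5.4 kcal/mol: this step lies inside that span. For a next step of this class computed alike: add the class's median to the barrier at B3LYP-D3(BJ)/def2-SVP and allow for 0.8 kcal/mol: so near the sum came to the barrier at B3LYP-D3(BJ)/def2-TZVP in eight of ten or more of these steps. This step's own sum, 13.3 kcal/mol, misses its barrier at B3LYP-D3(BJ)/def2-TZVP by 0.2 kcal/mol: within the allowance.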